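Two molecules, one ring to close. The forecaster's first thought would have been a single cycloaddition of a diene to an alkene. I write down what is drawn before I follow that thought. Partner A is `[CH:5]1=[CH:2]C2([CH:4]=[CH:7]1)CC2`, which bears C2, C4, C5 and C7, and partner B is `[CH2:8]=[CH:3]C=O`, which bears C3 and C8. The whole change is `C1CC12[CH:2]=[CH:5][CH:7]=[CH:4]2.O=C[CH:3]=[CH2:8]>>O=C[C@@H:3]1[C@H:4]2C3(CC3)[C@H:2]([CH:5]=[CH:7]2)[CH2:8]1`. In the drawn structures C2-C8 forms and C4-C3 forms. The carbon chain runs from C2 through C5 and C7 to C4. The aldehyde group stands on C3. C8 is a bare methylene end.

Now the forecaster's reasoning. The forecaster reasoned that the five-membered ring locks the diene in its reactive shape, so that the diene would need no reorganising. It reasoned that the small spiro ring should make the diene a somewhat more willing giver of electrons. The forecaster thought the aldehyde group would pull electron density out of the alkene and polarise it. The forecaster pictured C8 as the end that the diene would reach first, while C3 was expected to come along afterwards. One new bond should therefore be clearly shorter than the other at the saddle point. The forecaster argued that the reaction should release much energy, since two sigma bonds would be bought with two pi bonds. The forecaster concluded that the transition state should look like the reactants, with both new bonds expected to be long compared with their final lengths. On the barrier, the forecaster assumed the electronic cost would be small for a locked and slightly activated diene. It reasoned that bringing two molecules together should add an entropy penalty on top.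

I commit to that and turn to the calculation. I start with geometry. The reacting atoms form a ring of six atoms at the saddle point, endo, with the aldehyde's carbonyl group s-cis to the C3-C8 double bond. The optimised saddle point has C2-C8 at 1.98 Å at the transition state. The forecast of 2.15 Å for C2-C8 came out 0.17 Å too long. The other contact comes next, and the same structure shows C4-C3 at 2.63 Å. On this second distance, the forecast of 2.50 Å for C4-C3 came out 0.13 Å too short, which counts as a hit. For scale, I note C2-C8 at 1.57 Å at the product end of the path and C4-C3 at 1.58 Å.

How far have the bonds come? One convention is needed: by bond order is meant the Wiberg bond order in the IAO basis, by charge the IAO charge, at B3LYP-D3(BJ)/def2-SVP. By that measure, C2-C8 has made 51% of its change in bond order at the transition state, and C4-C3 has made 20% of its change in bond order. I also note that the two forming bonds have made 36% of their change in bond order on average. As for the place of the saddle point on the path, the blind forecast that the transition state would be early holds: this is an early transition state.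

What about charge between the two molecules? In the computed structure, partner A has given up 0.19 e of charge at the transition state.

Now the energy. I fix the convention: unless something else is named, an energy here is a free energy (harmonic, 1 M) at ωB97M-V/def2-TZVP on geometries from B3LYP-D3(BJ)/def2-SVP in the gas phase, and a barrier is counted from the separated molecules. I look at the parts of the climb. The 15.0 kcal/mol of electronic energy to distort partner A, the 11.7 kcal/mol of electronic energy to distort partner B and the electronic interaction energy of -19.1 kcal/mol between them add up to the barrier of 7.6 kcal/mol in electronic energy above the separated molecules at B3LYP-D3(BJ)/def2-SVP in the gas phase. The free energy is the quantity I want. How high is it? The calculation finds a 26.2 kcal/mol barrier in free energy (harmonic, 1 M) above the separated molecules at ωB97M-V/def2-TZVP//B3LYP-D3(BJ)/def2-SVP in the gas phase. The blind forecast of 21.0 kcal/mol for the barrier in free energy (harmonic, 1 M) above the separated molecules at ωB97M-V/def2-TZVP//B3LYP-D3(BJ)/def2-SVP in the gas phase came out 5.2 kcal/mol too low.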